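Which bonds change in the step `C1CCC([C:8](/[CH:2]=[CH:7]\[CH3:9])=[O:6])C1>>C1CCC(/[C:8](=[CH:2]/[CH:7]=[CH2:9])[OH:6])C1`, and what barrier does it carry?

The bonds to be made and broken are H9-O6, which forms, and H9-C9, which breaks. The step drawn here, read from left to right, is a [1,5] sigmatropic shift of hydrogen from a methyl group, cis to the carbonyl group, to the oxygen of an enone or enal, giving a dienol. In the reactant, the carbonyl carbon C8 is double-bonded to O6 and single-bonded to a cyclopentyl ring and to the alkene carbon C2. C2 is double-bonded to C7, and each of these two alkene carbons bears one hydrogen. C7 also carries the methyl carbon C9, whose three hydrogens include H9. Along the chain between O6 and C9, C8-O6 drops to a single bond, C2-C8 rises to a double bond, C7-C2 drops to a single bond and C9-C7 rises to a double bond. New in the product are the hydroxyl group on C8, with the former H9 on O6, and a terminal methylene carbon, C9, which bears two hydrogens.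

Barriers from the reactant at its lowest located minimum, in electronic energy, in the gas phase, on geometries optimised at B3LYP-D3(BJ)/def2-SVP. From B3LYP/def2-SVP to B3LYP-D3(BJ)/def2-SVP this step's barrier goes from 30.9 kcal/mol to 30.1 kcal/mol: by -0.8 kcal/mol. In its class 225 steps are computed alike, median move -0.3 kcal/mol; eight of ten of those steps lie between -0.6 kcal/mol and +0.2 kcal/mol: this step lies under the lower end of that span. In the median the class hardly moves, by -0.3 kcal/mol: what matters is the allowance; for a next step computed alike, put the B3LYP-D3(BJ)/def2-SVP barrier at the B3LYP/def2-SVP barrier plus the class's median, allowance 0.5 kcal/mol: the sum lay that near in eight of ten or more of the steps counted. This step's own barriers, 30.9 kcal/mol at B3LYP/def2-SVP and 30.1 kcal/mol at B3LYP-D3(BJ)/def2-SVP, differ by 0.8 kcal/mol; the sum comes to 30.6 kcal/mol with the median, 0.5 kcal/mol away: within the allowance; that allowance is the span's longer side from the median: a step can lie beyond the end nearer the median and within the allowance. The 225 steps counted include this step.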